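The walk starts at the bromine atom of `n1[c:3](-[c:5]2sc(cc2)Br)[c:4](-[c:1]2[cH:6]sc3cccc[c:2]23)[cH:8]nc1`, molecule A. That bromine sits on a thiophene ring, whose C5 joins C3 of a pyrimidine ring through C5-C3. The neighbouring pyrimidine atom, C4, then carries a benzothiophene unit through C4-C1, the bond that turns here, and C1 lies in the sulfur ring of that unit. Next to the axis of molecule A, C8 bears a hydrogen, C3 bears an aryl ring, C6 bears a hydrogen and C2 belongs to a fused ring. Both energies and geometries were taken from the neural network potential OrbMol v2. A second walk begins at the bromine atom of `CC1(C)C[c:12]2[n:14](-[c:16]3[c:13](cc(c[cH:11]3)OC)OC)[c:15](cc2C(=O)C1)-[c:9]1ccc(Br)cc1`, molecule B. This bromine sits on a benzene ring, which reaches C15 of a pyrrole ring through C15-C9. That pyrrole is fused at C12 to a ketone ring bearing geminal methyl groups, and its nitrogen, N14, bonds through N14-C16 to a dimethoxyphenyl ring. Around N14-C16 of molecule B, C13 bears a methoxy group, C11 bears a hydrogen, C15 bears an aryl ring and C12 belongs to a fused ring. The step, each time, is the passage of two linked aromatic rings through one plane. Another walk begins at the ethyl amide of `C(S(=O)(=O)c1[cH:23][c:24]([c:19](cc1)-n1c2c(cc1)cccc2C)-[c:18]1[cH:17]n(C)c(c2[c:22]1[cH:20]c([nH]2)C(NCC)=O)=O)C`, molecule C. The amide sits on a pyrrole ring fused to a pyridone ring with a methyl group on its nitrogen. C18 of the pyridone bonds through C18-C24 to a benzene ring, which also holds an ethylsulfonyl group and a methylindole attached through its nitrogen. Next to the axis of molecule C, C19 bears an aryl ring, C23 bears a hydrogen, C22 belongs to a fused ring and C17 bears a hydrogen. How do the barriers rank across the series? Each axis joins rings with neighbours on both flanks, and the passage through the plane pairs those neighbours off. At the top of the barrier C3 of molecule A faces C6 and C8 faces C2. The twist of one ring against the other of molecule A goes from about 65° in the starting form to 1° at the top of the barrier and to about 70° in the final form. Where C3 of molecule A passes C6, C5···H6 closes to 2.27 Å at the top of the barrier. C5-C3 of molecule A turns as well on the way. Going through the plane brings C15 of molecule B past C11 and C12 past C13. At the top of the barrier the angle between the two ring planes of molecule B comes to 10°; it is about 70° in the starting form and about 70° in the final form. Where C15 of molecule B passes C11, the nearest approach is C9···H11 at 2.10 Å. A turn about C15-C9 of molecule B comes with the motion. Going through the plane brings C22 of molecule C past C23 and C17 past C19. The twist of one ring against the other of molecule C moves from about 45° through 1° at the top of the barrier to about 45°. At the top of the barrier, where C22 of molecule C meets C23, H20···H23 is down to 1.69 Å. The scale is gas-phase electronic energy, from the first minimum. The calculation assigns a barrier of 14.5 kcal/mol for molecule A. A single starting conformer stands behind each barrier. The same count assigns a barrier of 26.0 kcal/mol for molecule B and a 6.6 kcal/mol barrier for molecule C. From the lowest barrier to the highest the order is molecule C, molecule A, molecule B. End minus start of molecule A comes to 0.8 kcal/mol, and the two count as level. The potential imitates ωB97M-V in def2-TZVPD. End minus start of molecule B comes to 0.2 kcal/mol, and the two count as level. Each molecule has a single located saddle point here, and others may exist. The end minus the start of molecule C is 0.7 kcal/mol, too little to call one the lower. These are different molecules, so a gap in barrier need not come from the axis alone.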